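Student: What happens, bond by bond, when this diazo compound meets this ring, and where on the path does the transition state lie?

Tutor: Good question. Let us read the drawing group by group: `C[CH:3]=[N+:4]=[N-:2].COC(=O)C1=CC(=O)[CH:9]=[CH:6]C1=O>>COC(=O)C1=CC(=O)[C@H:9]2[C@@H:3](C)[N:4]=[N:2][C@H:6]2C1=O`.

On the left, C3 carries a methyl group and one hydrogen. It is double-bonded to N4, which is drawn with a plus sign, and N4 is bonded to the end atom N2, which is drawn with a minus sign. The other molecule is a six-membered ring. Its double bond C9-C6 joins two carbons that each carry one hydrogen. C9 sits next to a ring carbonyl group. C6 sits next to the second ring carbonyl group, and that carbonyl carbon is bonded to the ring carbon with the methyl ester group.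

The step drawn here, read from left to right, is a 1,3-dipolar cycloaddition of a diazo compound to an alkene.

On the right, a new five-membered ring stands beside the old six-membered ring, with two nitrogens in it. Its atoms are C3, N4, N2, C6 and C9. C3-C9 forms, and N2-C6 forms. C3-N4 drops to a single bond, and C9-C6 drops to a single bond. C3 keeps its methyl group and its hydrogen, and the ester group stays on its ring carbon.

Those are the changes to trace along the path, and two terms of reference come in here. The level is B3LYP-D3(BJ)/def2-SVP in the gas phase and the energies are given in electronic energy, unless something else is named; a barrier is counted from the complex of the two partners. Charges are IAO charges and bond orders are Wiberg bond orders in the IAO basis.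

Look at C3 with C9 and N2 with C6: 3% into the stretch of the path in which the bonds change, the electronic energy at B3LYP-D3(BJ)/def2-SVP in the gas phase stands at 4.2 kcal/mol above the complex of the two partners; C3-C9 is 2.83 Å long (bond order 0.06), N2-C6 is 2.75 Å long (0.05).

With C3-C9 and N2-C6 in view, where does the transition state lie? The transition state comes at 50% of the stretch of the path in which the bonds change.

How high does it stand on the way to the ring of C3, N4, N2, C6 and C9? The calculation gives a barrier in electronic energy above the complex of the two partners at B3LYP-D3(BJ)/def2-SVP in the gas phase that comes to 13.5 kcal/mol, and next to it stands a barrier in electronic energy above the complex of the two partners at ωB97M-V/def2-TZVP//B3LYP-D3(BJ)/def2-SVP in the gas phase that comes to 13.2 kcal/mol.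

How far have C3-C9 and N2-C6 come there? The two forming bonds have made 36% of their change in bond order at the transition state, on average: by that measure (under 40% early, over 60% late) it is early; where it lies on the way, in per cent of the stretch, is another measure. Along the path the bonds change in one stage.

Now return to the same atoms, C3 with C9 and N2 with C6: 96% into the stretch of the path in which the bonds change, the electronic energy at B3LYP-D3(BJ)/def2-SVP in the gas phase stands at 10.5 kcal/mol below the complex of the two partners; C3-C9 is 1.60 Å long (bond order 0.91), N2-C6 is 1.68 Å long (0.83).

The point at 96% of that stretch is not the path's end: its energy stands 6.0 kcal/mol above the minimum at the product end of the path. The step has a reaction energy of -16.5 kcal/mol in electronic energy between the minima at the two ends of the path at B3LYP-D3(BJ)/def2-SVP in the gas phase. For steps much like this one the more reliable ωB97M-V/def2-TZVP puts the reaction energy about 10 kcal/mol lower than B3LYP-D3(BJ)/def2-SVP does, which would make it about -26 kcal/mol for this step.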